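`C1COC([c:9]2[n:5][n:7][cH:10][n:1][n:6]2)O1.[CH:8]#[CH:2]>>C1COC([C@:9]23[N:5]=[N:7][C@H:10]([N:1]=[N:6]2)[CH:8]=[CH:2]3)O1`

`C1COC([c:9]2[n:5][n:7][cH:10][n:1][n:6]2)O1.C[C:8]#[CH:2]>>C[C:8]1=[CH:2][C@:9]2(C3OCCO3)[N:5]=[N:7][C@H:10]1[N:1]=[N:6]2`

Read from left to right, both reactions drawn here are of one class: each is a Diels-Alder reaction of an azine with an alkyne.

One change separates the two: on C8 of the alkyne, the hydrogen member carries a hydrogen and the methyl member a methyl group. That makes the alkyne ethyne in the hydrogen member and propyne in the methyl member, with a hydrogen on C2 in both. The other molecule is the same in both members, a tetrazine: a six-membered ring running C9, N5, N7, C10, N1, N6, with a hydrogen on C10 and a dioxolane ring on C9, attached through the carbon between its two oxygens. Two bonds form, C10-C8 and C9-C2, and the alkyne ends up spanning the two ring carbons. No bond breaks as drawn. In the old ring, C10-N1, N6-C9, C10-N7 and N5-C9 each drop to a single bond, while N1-N6 and N7-N5 each rise to a double bond. C8-C2 goes from triple to double. C8 is a reacting atom, so the methyl group stands directly on an atom that gains a bond. Each product is bicyclic: C9 and C10 are the bridgeheads, linked by three two-atom bridges, N7-N5, N1-N6 and C8-C2, each drawn double. The dioxolane ring stays on C9.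

A barrier means, for both members, the height above the separated molecules; both kinds of energy rest on the geometries computed at B3LYP-D3(BJ)/def2-SVP, and the harmonic frequencies are computed there too; the level and the medium stay the same throughout: B3LYP-D3(BJ)/def2-SVP, in the gas phase; gaps of 1.0 kcal/mol or less are left uncalled; for the free energies every molecule counts as an ideal gas at 1 atm and 298.15 K; the free energy, unlike the electronic energy, counts that two separate molecules give up free motion to reach one saddle point.

The hydrogen member's barrier stands at 10.7 kcal/mol and the methyl member's at 10.9 kcal/mol in electronic energy: 0.2 kcal/mol apart, and so too close to call.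

The barriers in free energy are 23.5 kcal/mol for the hydrogen member and 24.9 kcal/mol for the methyl member; between the two lies a gap of 1.4 kcal/mol, the hydrogen member being the lower.

The barriers move by +12.8 kcal/mol for the hydrogen member and by +14.0 kcal/mol for the methyl member between electronic energy and free energy; with its sign, as the methyl member's barrier less the hydrogen member's, the gap reads +0.2 kcal/mol and then +1.4 kcal/mol: a move of 1.2 kcal/mol.

Over 50 counted pairs, made of 50 reactions of this class, a gap moves by 1.3 kcal/mol in the median where a barrier moves by 13.6 kcal/mol (sizes alone), and by 1.7 kcal/mol or less in eight pairs of ten; 22 of the pairs have a gap that is called in electronic energy: in free energy the order is kept in 13 of these, turned round in none and too close to call in 9; this pair is one of those counted.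

With a further pair of the class in view, what the gap is in electronic energy serves as the estimate in free energy, and eight of ten stay within 1.7 kcal/mol of that; a barrier by itself moves by 13.6 kcal/mol in the median, at least twice as far as a gap (1.3 kcal/mol); how true the harmonic treatment is lies outside these numbers.

Here the gap moves by 1.2 kcal/mol, which is within the allowance of 1.7 kcal/mol; the order of the two is too close to call in electronic energy and called in free energy, with the hydrogen member the lower.

How often such an estimate holds was counted on some computed cases of the class; for further cases it may hold less often.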